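I start at the reactant end of the path, with two separate molecules in front of me. The reaction as drawn is `Clc1ccccc1[N:3]=[N+:8]=[N-:1].c1coc([C:5]#[CH:6])n1>>Clc1ccccc1-[n:3]1[n:8][n:1][c:5](-c2ncco2)[cH:6]1`. As drawn, from left to right, this step is a 1,3-dipolar cycloaddition of an azide to an alkyne. I take the azide `[N-:1]=[N+:8]=[N:3]c1ccccc1Cl` first. N3 is the nitrogen on the benzene ring. N8 is the middle nitrogen of the chain. N1 is the terminal one. The chlorine stands on the ring carbon next to the carbon that holds N3, and it is drawn alike on both sides. Now the alkyne `[CH:6]#[C:5]c1ncco1`. C5 carries the five-membered ring with one oxygen and one nitrogen. C6 is the terminal carbon and holds the hydrogen. That ring is also drawn alike on both sides. Next the connections. I read them off the product `Clc1ccccc1-[n:3]1[cH:6][c:5](-c2ncco2)[n:1][n:8]1`. N3-C6 forms. N1-C5 forms. Those are the two new bonds, and they close a new ring. I count its members: N3, N8, N1, C5, C6, five atoms. The benzene ring ends up on N3. The ring with the oxygen ends up on C5. C6 keeps its hydrogen. That much is settled by the drawing. What the drawing leaves open is the energy and the timing, and I take those one at a time as I walk the path.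

I fix my terms now. Here the level is B3LYP-D3(BJ)/def2-SVP in the gas phase, energies are told in electronic energy and a barrier is measured from the complex of the two partners, save where something else is named. The bond orders are of Wiberg's kind, in the IAO basis.

I watch N3-C6 and N1-C5 now. At 26% of the stretch of the path in which the bonds change, the electronic energy at B3LYP-D3(BJ)/def2-SVP in the gas phase is 21.4 kcal/mol above the complex of the two partners, with N3-C6 at 2.20 Å (bond order 0.23), N1-C5 at 2.31 Å (0.21).

Where does the transition state lie? The transition state is reached at 32% of the stretch of the path in which the bonds change.

How high is that pass? The calculation gives a 21.8 kcal/mol barrier in electronic energy above the complex of the two partners at B3LYP-D3(BJ)/def2-SVP in the gas phase. Beside it stands a 23.8 kcal/mol barrier in electronic energy above the complex of the two partners at ωB97M-V/def2-TZVP//B3LYP-D3(BJ)/def2-SVP in the gas phase.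

How far have N3-C6 and N1-C5 come at the transition state, going by bond order? The two forming bonds have made 22% of their change in bond order at the transition state, on average: by that measure (under 40% early, over 60% late) it is early; where it lies on the way, in per cent of the stretch, is another measure.

Do N3-C6 and N1-C5 change together, or one after the other? Along the path N3-C6 and N1-C5 change together.

I go on along the path and read N3-C6 and N1-C5 again. At 98% of the stretch of the path in which the bonds change, the electronic energy at B3LYP-D3(BJ)/def2-SVP in the gas phase is 42.5 kcal/mol below the complex of the two partners, with N3-C6 at 1.44 Å (bond order 1.18), N1-C5 at 1.43 Å (1.21). The path goes on beyond the point at 98% of that stretch: the energy there is still 23.1 kcal/mol above the minimum at the product end of the path. The step has a reaction energy of -65.6 kcal/mol in electronic energy between the minima at the two ends of the path at B3LYP-D3(BJ)/def2-SVP in the gas phase.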